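How high is the barrier for `CC[C:9](C(=O)OC)=[N+:5]=[N-:3].c1coc([C:8]#[CH:6])c1>>CC[C@:9]1(C(=O)OC)[N:5]=[N:3][CH:6]=[C:8]1c1ccco1`, and what does its transition state look like?

Seeing only the structures, a forecaster reasoned that the ester group on C9 should pull electron density out of that carbon. It expected the furan ring on C8 to push density into the triple bond. The forecaster concluded that the polarization of both molecules should favour C9-C8. That bond was expected to be further along than N3-C6, which should lag. The ethyl and ester groups on C9 should keep C9-C8 from becoming very short. The forecaster pictured both forming bonds as long at the transition state. C9-C8 was expected to be the shorter of them, and N3-C6 should stay the longer. The forecaster reasoned that two pi bonds would be traded for two sigma bonds. That trade should make the step strongly exothermic, and the forecaster concluded that the transition state would be early. The forecaster expected a barrier of the kind that a substituted dipole should have with an activated alkyne.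

Now let us read the drawing itself, slowly, atom by atom.

The step drawn here, read from left to right, is a 1,3-dipolar cycloaddition of a diazo compound to an alkyne.

Partner A is `CC[C:9](=[N+:5]=[N-:3])C(=O)OC`, which bears N3, N5 and C9, and partner B is `[CH:6]#[C:8]c1ccco1`, which bears C6 and C8.

On the left, C9 carries the ethyl group and the ester group, and it is joined to N5, which is joined in turn to the terminal nitrogen N3. In the other molecule, C8 bears the furan ring and C6 is the end of the triple bond that carries the hydrogen. Two bonds form, C9-C8 and N3-C6, in the same step. A ring of five atoms closes through C9, N5, N3, C6 and C8. In the drawn product C9-N5 drops to a single bond, and C8-C6 is a double bond in place of the triple bond. C9 keeps its ethyl and ester groups and ends with four bonds to other atoms, while the furan ring stays on C8.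

With the drawing read, we can turn to the calculation, and first to its footing. What follows is electronic energy with zero-point energy at ωB97M-V/def2-TZVP on geometries from B3LYP-D3(BJ)/def2-SVP in the gas phase, with each barrier counted from the separated molecules, wherever nothing else is named.

Ahead of any change in the bonds, the frontier orbitals of the separate molecules can be set side by side. Partner A offers the HOMO of partner A at -6.4 eV at B3LYP-D3(BJ)/def2-SVP and the LUMO of partner A at -1.8 eV at B3LYP-D3(BJ)/def2-SVP. Partner B offers the HOMO of partner B at -6.2 eV at B3LYP-D3(BJ)/def2-SVP and the LUMO of partner B at -0.9 eV at B3LYP-D3(BJ)/def2-SVP. The gap from the HOMO of partner B to the LUMO of partner A at B3LYP-D3(BJ)/def2-SVP, 4.4 eV, is smaller than the gap from the HOMO of partner A to the LUMO of partner B at B3LYP-D3(BJ)/def2-SVP, 5.5 eV.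

Now the climb itself, which you asked about. On the geometries optimised at B3LYP-D3(BJ)/def2-SVP, the saddle point's and those of the minima on both sides, the barrier in electronic energy with zero-point energy above the separated molecules in the gas phase comes to 13.3 kcal/mol at B3LYP-D3(BJ)/def2-SVP, 17.8 kcal/mol at M06-2X/6-311+G(d,p), 16.1 kcal/mol at M06-2X/6-31G(d), 18.9 kcal/mol at ωB97X-D/6-311+G(d,p) and 17.9 kcal/mol at ωB97M-V/def2-TZVP. The blind forecast of 18.0 kcal/mol for the barrier in electronic energy with zero-point energy above the separated molecules at ωB97M-V/def2-TZVP//B3LYP-D3(BJ)/def2-SVP in the gas phase proved 0.1 kcal/mol too high, which counts as a hit.

Past the saddle point, the step as a whole comes to a -48.5 kcal/mol reaction energy at ωB97M-V/def2-TZVP//B3LYP-D3(BJ)/def2-SVP in the gas phase, in electronic energy with zero-point energy, between the separate, relaxed molecules of the two sides.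

What about the geometry of the saddle point? Take the carbon-carbon contact. The new ring holds a C9-C8 distance of 1.51 Å at the product end of the path, while the saddle point holds a C9-C8 distance of 2.34 Å at the transition state. The forecast of 2.27 Å for C9-C8 proved 0.07 Å too short, which counts as a hit.

On the nitrogen side, the new ring has an N3-C6 distance of 1.41 Å at the product end of the path, and the saddle point has an N3-C6 distance of 2.12 Å at the transition state. The forecast of 2.42 Å for N3-C6 proved 0.30 Å too long. The guess that C9-C8 would be the shorter forming bond did not hold.

That leaves your second question, the look of the transition state, and for that we need a measure of how far each bond has come. Bond orders are Wiberg bond orders in the IAO basis and charges are IAO charges, at B3LYP-D3(BJ)/def2-SVP. The two new contacts show a C9-C8 bond order of 0.26 at the transition state and an N3-C6 bond order of 0.34. In the old framework the saddle point has a C9-N5 bond order of 1.25, a C8-C6 bond order of 2.43 and an N5-N3 bond order of 2.27.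

Measured against both ends of the path, C9-C8 has made 26% of its change in bond order, and N3-C6 has made 30% of its change in bond order. On average the two forming bonds stand at 28% of their change in bond order. At the transition state, N3-C6 and C9-C8 are about equally far along, with a synchronicity of 0.95 at the transition state. The guess that C9-C8 would be further along than N3-C6 did not hold. The path runs in one stage. The blind forecast that the transition state would be early holds: the transition state is early.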